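`C[N:5]1[C:3](=[O:4])[C:6](=[O:8])[CH:10]=[C:1]1c1ccc(-c2ccoc2)cc1>>C/[N:5]=[C:1](\c1ccc(-c2ccoc2)cc1)[CH:10]=[C:6]=[O:8].[C-:3]#[O+:4]`

`C[N:5]1[C:3](=[O:4])[C:6](=O)[CH:10]=[C:1]1c1ccc(C(=O)C(F)(F)F)cc1>>C/[N:5]=[C:1](\c1ccc(C(=O)C(F)(F)F)cc1)[CH:10]=[C:6]=O.[C-:3]#[O+:4]`

The pair shown is made of two reactions of a single class: from left to right as drawn, a loss of carbon monoxide from a pyrrole-2,3-dione to an imidoylketene each time.

The 3-furyl member and the trifluoroacetyl member share one core. On the left-hand side of each stands a single molecule built on a five-membered ring of N5, C3, C6, C10 and C1. N5 carries a methyl group, C3 and C6 are carbonyl carbons, with O4 on C3, C10 and C1 are joined by a double bond, and C1 carries a benzene ring. On the right-hand side of each stand two molecules: an open chain that runs from N5 through C1 and C10 to C6 and its oxygen, and carbon monoxide, made up of C3 and O4. Two bonds break, N5-C3 and C3-C6, and the five-membered ring is gone. N5-C1 rises to a double bond. C6-C10 rises to a double bond. C10-C1 drops to a single bond. C3-O4 rises to a triple bond. The one changed group is the para substituent on the benzene ring: a 3-furyl group in the 3-furyl member, a trifluoroacetyl group in the trifluoroacetyl member. On the left-hand side and on the right-hand side it occupies that same para position, across the benzene ring from C1, and so stands apart from the atoms whose bonds change.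

Either member's reaction energy is a difference between the separate, relaxed molecules of the two sides: right-hand side less left-hand side; the structures of reactants and products were optimised once, at B3LYP-D3(BJ)/def2-SVP, and their harmonic frequencies come from that level too; neither the level nor the medium changes: each number is a reaction energy at B3LYP-D3(BJ)/def2-SVP in the gas phase; lower means further towards the negative; at 1.0 kcal/mol or less apart, two reaction energies are too close to call; the zero-point-corrected energy of a molecule is its electronic energy together with what its harmonic vibrations hold at absolute zero. In electronic energy, 42.3 kcal/mol is computed as the reaction energy of the 3-furyl member, 40.7 kcal/mol as that of the trifluoroacetyl member; the difference comes to 1.6 kcal/mol, and the lower value belongs to the trifluoroacetyl member. For the reaction energy in the zero-point-corrected energy the calculation returns 37.1 kcal/mol for the 3-furyl member and 35.6 kcal/mol for the trifluoroacetyl member; the trifluoroacetyl member's reaction energy is the lower of the two, by 1.5 kcal/mol. The difference, the trifluoroacetyl member's reaction energy less the 3-furyl member's, is itself a reaction energy: that of a formal exchange, the trifluoroacetyl member's reaction run forwards and the 3-furyl member's run backwards. The shifts from electronic energy to the zero-point-corrected energy are -5.2 kcal/mol (the 3-furyl member) and -5.1 kcal/mol (the trifluoroacetyl member); the difference between the two changes by 0.1 kcal/mol, from -1.6 kcal/mol to -1.5 kcal/mol. For this class the count runs over 202 pairs, which draw on 139 reactions: a pair's difference changes by a median of 0.1 kcal/mol, against 4.8 kcal/mol for a reaction energy alone, both as sizes; in eight pairs out of ten the change is 0.2 kcal/mol or less; ranking is possible in electronic energy for 150 pairs: in the zero-point-corrected energy the ranking comes out the same in 149, opposite in none, too close to call in 1; this pair is part of that count. If the pair is a new one of this class, the difference in the zero-point-corrected energy can be put equal to the one in electronic energy, a rule that is off by 0.2 kcal/mol or less eight times out of ten; of the 150 ranked pairs the ranking survives in 149; one reaction energy alone shifts by 4.8 kcal/mol in the median, at least double the 0.1 kcal/mol of a difference; agreement between the two settings is counted; the accuracy of the harmonic treatment is a separate matter. Carried over unchanged, this pair's difference would be off by 0.1 kcal/mol, within the 0.2 kcal/mol allowed; in electronic energy as in the zero-point-corrected energy, the lower reaction energy belongs to the trifluoroacetyl member.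

How often such an estimate holds was counted on some computed cases of the class; for further cases it may hold less often.

On the same geometries the more reliable ωB97M-V/def2-TZVP gives electronic reaction energies of +31.2 kcal/mol for the 3-furyl member and +29.8 kcal/mol for the trifluoroacetyl member.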